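`[CH2:2]=[NH+:1][CH2-:6].CC(=O)N(C)[CH:8]=[CH2:4]>>CC(=O)N(C)[C@H:8]1[CH2:6][NH:1][CH2:2][CH2:4]1`

`[CH2:2]=[NH+:1][CH2-:6].CCC[CH:8]=[CH2:4]>>CCC[C@H:8]1[CH2:6][NH:1][CH2:2][CH2:4]1`

Taken from left to right as drawn, the one reaction is a 1,3-dipolar cycloaddition of an azomethine ylide to an alkene and so is the other.

One thing differs between the two drawn reactions: the group on C8, an acetyl(methyl)amino group in the acetyl(methyl)amino member and a propyl group in the propyl member. In the acetyl(methyl)amino member the group's nitrogen is bonded straight to C8; in the propyl member the first carbon of the chain is. Left-hand side, both members: two separate molecules. One is the azomethine ylide, with C2 double-bonded to N1, a positive formal charge on N1 and a negative one on C6. The other is the alkene, with C4 double-bonded to C8. Right-hand side, both members: one neutral molecule, built on a five-membered ring that runs N1, C2, C4, C8, C6 and back to N1, with no double bond in the ring. New on the right: C2-C4 forms and C6-C8 forms. C2-N1 drops to a single bond and C4-C8 drops to a single bond, and the formal charges on N1 and C6 are gone. On the left the group sits on C8 as an alkene carbon; on the right it sits on C8 as a ring carbon, bonded to C4 and C6. On both sides it stands directly on an atom whose bonds change, with C4 next to it.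

For both members the reaction energy is taken between the separate, relaxed molecules of the two sides, right-hand side less left-hand side; the four reaction energies are electronic energies, computed for the gas phase; the same structures, those optimised at B3LYP-D3(BJ)/def2-SVP, are used at both levels; lower means further towards the negative; at 1.0 kcal/mol or less apart, two reaction energies are too close to call.

Taken at B3LYP/def2-SVP, the reaction energy is -55.5 kcal/mol in the acetyl(methyl)amino member's case and -60.2 kcal/mol in the propyl member's; the two differ by 4.7 kcal/mol, with the propyl member the lower.

For the reaction energy at B3LYP-D3(BJ)/def2-SVP the calculation returns -62.1 kcal/mol for the acetyl(methyl)amino member and -65.7 kcal/mol for the propyl member: the propyl member is lower in reaction energy by 3.6 kcal/mol.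

The propyl member's reaction energy less the acetyl(methyl)amino member's equals the energy of an exchange on paper, in which the propyl member's reaction runs forwards and the acetyl(methyl)amino member's backwards.

Putting B3LYP-D3(BJ)/def2-SVP in place of B3LYP/def2-SVP shifts the acetyl(methyl)amino member's reaction energy by -6.6 kcal/mol and the propyl member's by -5.5 kcal/mol; the difference was -4.7 kcal/mol and becomes -3.6 kcal/mol: a change of 1.1 kcal/mol.

Within the class (381 counted pairs from 354 reactions), signs aside, the median is 7.8 kcal/mol for a reaction energy's shift and 0.7 kcal/mol for a difference's change, and 1.3 kcal/mol bounds the change in eight pairs out of ten; a lower member is named at B3LYP/def2-SVP in 302 pairs; at B3LYP-D3(BJ)/def2-SVP that member stays lower in 269, gives way in 2, and the call is too close in 31; this pair was itself counted.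

For a pair of the class that was not counted, no correction is applied: the difference at B3LYP/def2-SVP is taken over at B3LYP-D3(BJ)/def2-SVP, and eight times out of ten that misses by 1.3 kcal/mol or less; the ranking is kept in 269 of 302 ranked pairs; for a single reaction energy the median shift is 7.8 kcal/mol, two times the difference's 0.7 kcal/mol or more; the accuracy of either level is not what these counts test.

This pair's own difference changes by 1.1 kcal/mol between the two settings, within the rule's 1.3 kcal/mol; the propyl member stays the lower member, at B3LYP/def2-SVP and at B3LYP-D3(BJ)/def2-SVP.

How often such an estimate holds was counted on some computed cases of the class; for further cases it may hold less often.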